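The bonds that have to be broken in `COC(=O)[C:5]1=[C:8](c2ccco2)[CH2:6][C:9](=O)[O:1][CH2:7]1>>COC(=O)[C:5]([C:8](c1ccco1)=[CH2:6])=[CH2:7].O=[C:9]=[O:1]` are C6-C9 and C7-O1. The step drawn here, read from left to right, is a retro-hetero-Diels-Alder loss of carbon dioxide from a 3,6-dihydro-2-pyranone to a diene.

The reactant `COC(=O)[C:5]1=[C:8](c2ccco2)[CH2:6][C:9](=O)[O:1][CH2:7]1` is a six-membered lactone, and its ring runs from C5 through C8, C6, C9, O1 and C7 back to C5. C9 is the carbonyl carbon of that lactone: it bears an oxygen outside the ring and is bonded within the ring to O1 and C6. The drawn carbon-carbon double bond of the ring joins C5 and C8. C5 carries the methyl ester group, and C8 carries a furyl group, attached through the furan carbon next to the furan oxygen. C6 and C7 are methylene carbons, each with two hydrogens.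

The product side holds two separate molecules. One is the open-chain diene `[CH2:7]=[C:5]([C:8](=[CH2:6])c1ccco1)C(=O)OC`, in which C7 and C6 are the methylene ends and C5 and C8 are the two inner carbons. The other is carbon dioxide, `O=[C:9]=[O:1]`, made up of C9, O1 and the carbonyl oxygen of the lactone. No two atoms that stand apart in the reactant are joined in the products; what is new on the product side are double bonds between atoms already bonded. C6-C8 rises to a double bond, and C5-C7 rises to a double bond. C8-C5 drops to a single bond. O1-C9 rises to a double bond.

Each reaction energy is taken between the separate, relaxed molecules of the two sides; the geometries come from B3LYP-D3(BJ)/def2-SVP and stay the same at both levels; the comparison is of electronic energies in the gas phase. This step's reaction energy reads 3.4 kcal/mol at B3LYP/def2-SVP and 7.4 kcal/mol at B3LYP-D3(BJ)/def2-SVP; the shift is +4.0 kcal/mol. Within the class, over 492 counted steps, the shift has a median of +4.3 kcal/mol, eight of ten from +3.6 kcal/mol to +5.9 kcal/mol; among those counted, this step lies inside that span. As to a further step of the class, its reaction energy at B3LYP/def2-SVP plus 4.3 kcal/mol stands for the one at B3LYP-D3(BJ)/def2-SVP; 1.6 kcal/mol is the margin, that span's farthest reach from its median; the margin is on the shift between the two levels alone, not on how accurate either level is. On this step: 3.4 kcal/mol plus 4.3 kcal/mol gives 7.7 kcal/mol, against 7.4 kcal/mol at B3LYP-D3(BJ)/def2-SVP; the two values lie 0.3 kcal/mol apart, inside the margin. On the same geometries the more reliable ωB97M-V/def2-TZVP gives this step a reaction energy of +2.8 kcal/mol.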